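Let us start with what the drawing tells us. The reactant `O=[S:4]1(=O)[CH2:1][CH:3]=[CH:7][C@H:5]1c1ccccc1F` is a five-membered ring that holds the sulfur S4 of a sulfone group, with two oxygens on it. S4 is bonded to C1 on one side and to C5 on the other. C1 is a methylene carbon. C5 carries one hydrogen and the fluorophenyl ring, whose fluorine sits on the ring carbon next to the point of attachment. Between C1 and C5 runs the carbon chain C1, C3, C7, C5, and the one double bond of the ring lies in its middle.

Now we look at the products, `O=[S:4]=O` and `[CH2:1]=[CH:3]/[CH:7]=[CH:5]\c1ccccc1F`. Sulfur dioxide leaves, so C1-S4 breaks and C5-S4 breaks. C1-C3 rises to a double bond, C7-C5 rises to a double bond, and C3-C7 drops to a single bond. What is left is an open butadiene chain with the aryl group at the C5 end.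

We have one set of structures for this step: the saddle point and the minima on both sides come from B3LYP-D3(BJ)/def2-SVP, and each further level is a single point on them. How high is the climb to the saddle point? And how does that number depend on the level we name beside it?

Before any energy goes on the board, the convention: energies are given in electronic energy at B3LYP-D3(BJ)/def2-SVP in the gas phase, unless something else is named, and a barrier is counted from the reactant at its lowest located minimum.

We take the shifts in turn, keeping to the neighbours of the geometry's own level for a start. For the Pople basis, set against B3LYP-D3(BJ)/def2-SVP, B3LYP-D3(BJ)/6-31G(d)//B3LYP-D3(BJ)/def2-SVP raises the barrier, counted from the reactant at its lowest located minimum, by 2.2 kcal/mol, both in electronic energy in the gas phase. With the triple-zeta set, set against B3LYP-D3(BJ)/def2-SVP, B3LYP-D3(BJ)/def2-TZVP//B3LYP-D3(BJ)/def2-SVP raises the barrier, counted from the reactant at its lowest located minimum, by 5.2 kcal/mol, both in electronic energy in the gas phase. Next on the board, set against B3LYP-D3(BJ)/def2-SVP, M06-2X/6-311+G(d,p)//B3LYP-D3(BJ)/def2-SVP raises the barrier, counted from the reactant at its lowest located minimum, by 9.2 kcal/mol, both in electronic energy in the gas phase. Then the two range-separated levels: set against B3LYP-D3(BJ)/def2-SVP, ωB97M-V/def2-TZVP//B3LYP-D3(BJ)/def2-SVP raises the barrier, counted from the reactant at its lowest located minimum, by 15.2 kcal/mol, both in electronic energy in the gas phase. And for its partner, set against B3LYP-D3(BJ)/def2-SVP, ωB97X-D/6-311+G(d,p)//B3LYP-D3(BJ)/def2-SVP raises the barrier, counted from the reactant at its lowest located minimum, by 10.8 kcal/mol, both in electronic energy in the gas phase.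

With the shifts written down, we put the barriers themselves beside them: keeping the structures of the saddle point and of the minima on both sides as B3LYP-D3(BJ)/def2-SVP gave them, the barrier in electronic energy above the reactant at its lowest located minimum in the gas phase is 18.3 kcal/mol at B3LYP-D3(BJ)/def2-SVP, 20.5 kcal/mol at B3LYP-D3(BJ)/6-31G(d), 23.5 kcal/mol at B3LYP-D3(BJ)/def2-TZVP, 27.5 kcal/mol at M06-2X/6-311+G(d,p), 33.5 kcal/mol at ωB97M-V/def2-TZVP and 29.1 kcal/mol at ωB97X-D/6-311+G(d,p).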